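Read as drawn, `COC(=O)[CH:2]=[N+:7]=[N-:5].C/[CH:4]=[CH:6]/C=O>>COC(=O)[C@@H:2]1[N:7]=[N:5][C@@H:4](C)[C@@H:6]1C=O` places a methyl ester group on C2 of the diazo compound, and on the alkene a methyl group on C4 and an aldehyde group on C6. The step drawn here, read from left to right, is a 1,3-dipolar cycloaddition of a diazo compound to an alkene.

The diazo compound, methyl diazoacetate, offers a chain of three reacting atoms: C2, N7 and N5. C2 carries one hydrogen and the carbonyl carbon of the ester group, and a double bond joins it to N7. N7 is drawn with a formal positive charge, and a second double bond joins it to N5, the terminal nitrogen, which is drawn with a formal negative charge. The alkene offers two reacting atoms, C4 and C6, joined by a double bond drawn trans. Each of these two carbons carries one hydrogen. The aldehyde carbon is bonded directly to C6, so a carbonyl group stands next to a reacting atom on this molecule too. Neither carbonyl group has a bond on the list of changes.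

Two bonds form in this step. C2-C6 joins the carbon of the diazo compound to the alkene carbon that bears the aldehyde group. N5-C4 joins the terminal nitrogen to the alkene carbon that bears the methyl group. C2-N7 drops to a single bond, and C6-C4 drops to a single bond. N7-N5 is drawn as a double bond on both sides of the reaction.

The product is a neutral ring of C2, N7, N5, C4 and C6, closed by the two new bonds. In it C2 bears the ester group and a hydrogen, C4 the methyl group and a hydrogen, C6 the aldehyde group and a hydrogen, and all three carbons are drawn as stereocentres.

Both barriers count from the separated molecules, at B3LYP-D3(BJ)/def2-SVP, with geometries and harmonic frequencies of that level, as ideal gases at 298.15 K and 1 atm each; in this class two molecules meet at the saddle point. From electronic to Gibbs free energy a barrier adds three changes: zero-point energy, thermal enthalpy, and entropy times minus the temperature. 14.3 kcal/mol in electronic energy, 29.1 kcal/mol in free energy: a correction of +14.8 kcal/mol. By itself the entropy term is +14.0 kcal/mol: two molecules that moved freely are one unit at the saddle point, and that motion is now vibration. Over 641 counted reactions of the class: a median of +14.4 kcal/mol, +13.4 kcal/mol to +15.5 kcal/mol for four in five; here it lies inside that range. What to try on a further reaction of the class: add 14.4 kcal/mol, allow a margin of 1.1 kcal/mol; at least four cases in five stayed inside that. Here: 14.3 kcal/mol plus 14.4 kcal/mol makes 28.7 kcal/mol, against 29.1 kcal/mol computed: 0.4 kcal/mol apart, inside the margin.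

How often such an estimate holds was counted on some computed cases of the class; for further cases it may hold less often.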